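The reacting atoms of `[H]/N=C(\N)[C:1](=O)[NH:7]/[CH:6]=[CH:4]/C>>[H]/N=C(\N)[C:1](=O)[CH:4](C)/[CH:6]=[N:7]/[H]` sit in an open chain. C1 is a carbonyl carbon: it carries the doubly bonded oxygen, the amide nitrogen N7, and an amidine carbon that bears an imino group and an amino group. N7 carries one hydrogen and, on its other side, the alkene carbon C6. C6 is doubly bonded to C4; each of these two carbons has one hydrogen, and C4 also carries a methyl group. What is called its class here: steps of two public data sets, computed anew, whose bonds form, break and change in order between the same elements and in the same pattern as this one's.

In this step the acyl group, C1 with its oxygen and its amidine carbon, passes from nitrogen to carbon across the three-atom chain N7, C6, C4. The C1-C4 bond forms and the N7-C1 bond breaks. N7-C6 rises to a double bond, and C6-C4 drops to a single bond. The carbonyl oxygen, the amidine carbon and the methyl group keep their places, and each of N7, C6 and C4 carries one hydrogen on both sides of the arrow. At the saddle point the reacting atoms C1, N7, C6 and C4 form a ring of four atoms. The product is a ketone and an imine in one molecule. C1 now stands between the amidine carbon and C4, with its oxygen still doubly bonded. C4 is a saturated carbon bearing its hydrogen, its methyl group, C1 and C6. C6 is now an imine carbon with its hydrogen, and N7 has the double bond to C6 and its hydrogen as its sole neighbours.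

Barriers from the minimum at the reactant end of the path, in electronic energy, in the gas phase, on geometries optimised at B3LYP-D3(BJ)/def2-SVP. This step's barrier reads 65.9 kcal/mol at M06-2X/def2-TZVP and 64.0 kcal/mol at ωB97M-V/def2-TZVP, a move by -1.9 kcal/mol. Eight of ten of the 196 steps of its class computed alike show a move between -2.2 kcal/mol and 0.0 kcal/mol, with a median of -1.6 kcal/mol: this step lies inside that span. The barrier at M06-2X/def2-TZVP with the class's median added came within 1.6 kcal/mol of the barrier at ωB97M-V/def2-TZVP in eight of ten or more of these steps: allow for as much on a next step of the class. On this step itself 65.9 kcal/mol with the median added gives 64.3 kcal/mol, 0.3 kcal/mol from the 64.0 kcal/mol at ωB97M-V/def2-TZVP: within that allowance; taken as it is, the barrier at M06-2X/def2-TZVP misses that at ωB97M-V/def2-TZVP by 1.9 kcal/mol; this step is itself among the 196 steps counted.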